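In `O=[C:1](C/[CH:3]=[CH:8]\O)[NH2:4]>>O=[C:1]1C[C@@H:3]1[C@H:8](O)[NH2:4]`, C1-C3 and N4-C8 have to be made and C1-N4 has to be broken, while C8-C3 drops to a single bond. This step is classed by the bonds that change in it: a carbon-carbon bond forms, a carbon-nitrogen bond forms, a carbon-nitrogen bond breaks and a carbon-carbon double bond becomes a single bond; the other members are steps that start from one molecule, taken from two public data sets and computed anew, that share this pattern. In the steps of one class the same bonds change and the same ones share an atom; the members have at most 10 non-hydrogen atoms. The reactant is a primary amide that carries an enol. Its carbonyl carbon C1 bears the carbonyl oxygen, the amide nitrogen N4 and a methylene carbon. That methylene carbon is bonded to C3, which bears one hydrogen and is doubly bonded to C8. C8 bears one hydrogen and the hydroxyl group, and the double bond is drawn with the hydroxyl group and the methylene carbon cis to each other. At the saddle point the reacting atoms C1, C3, C8 and N4 form a ring of four atoms. The product is a cyclopropanone: the new C1-C3 bond closes a three-membered ring of C1, C3 and the methylene carbon, with C1 as the carbonyl carbon of that ring. C8 is now a saturated carbon attached to the ring at C3, and it bears the amino group, the hydroxyl group and one hydrogen. Both C3 and C8 are drawn as stereocentres. The geometries come from B3LYP-D3(BJ)/def2-SVP; the barriers, electronic energies in the gas phase, count from the minimum at the reactant end of the path. 72.9 kcal/mol at M06-2X/def2-TZVP, 71.9 kcal/mol at ωB97M-V/def2-TZVP: this step's barrier moves by -1.0 kcal/mol between the two. Among the 182 steps of its class computed alike the median move is -1.1 kcal/mol; between -2.2 kcal/mol and -0.2 kcal/mol lie eight of ten: this step lies inside that span. For a next step of this class computed alike: add the class's median to the barrier at M06-2X/def2-TZVP and allow for 1.1 kcal/mol: in eight of ten or more of these steps the sum lay that near the barrier at ωB97M-V/def2-TZVP. Left as it stands, this step's 72.9 kcal/mol at M06-2X/def2-TZVP lies 1.0 kcal/mol from its barrier at ωB97M-V/def2-TZVP; once the median is added the distance is 0.1 kcal/mol (the sum: 71.8 kcal/mol): within the allowance. The 182 steps counted include this step.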